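`COC(=O)c1ccc([C:6]#[N+:4][CH-:1][C:5](C)=[CH2:7])cc1>>COC(=O)c1ccc([C:6]2=[N:4][CH:1]=[C:5](C)[CH2:7]2)cc1`

`C[C:5](=[CH2:7])[CH-:1][N+:4]#[C:6]c1c(F)c(F)c(F)c(F)c1F>>C[C:5]1=[CH:1][N:4]=[C:6](c2c(F)c(F)c(F)c(F)c2F)[CH2:7]1`

Read from left to right, both reactions drawn here are of one class: each is a 1,5-electrocyclisation of a C-vinyl nitrile ylide.

One change separates the two drawings: the group on C6, which is a 4-(methoxycarbonyl)phenyl ring in the 4-(methoxycarbonyl)phenyl member and a pentafluorophenyl ring in the pentafluorophenyl member. C6 gains a bond in the reaction, so the changed group sits directly on a reacting atom. In the 4-(methoxycarbonyl)phenyl member, the methyl ester stands on a benzene ring, para to the ring carbon bound to C6. In the pentafluorophenyl member, fluorine occupies all five free ring positions, two of them ortho to that same ring carbon.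

The rest is common to both. Each reactant is an open chain running C6, N4, C1, C5, C7. C6 is triply bonded to N4, which carries the formal plus charge. C1 bears one hydrogen and the formal minus charge. C5 bears a methyl group and a double bond to C7, a methylene end.

The new bond is C6-C7, between the two ends of the chain, and it closes a ring of five atoms: C6, N4, C1, C5 and C7. No bond breaks outright in the drawing. C1-C5 rises to a double bond, and C5-C7 drops to a single bond. Each product is a neutral five-membered ring with a double bond between C6 and N4, C7 as a ring methylene between C5 and C6, the methyl group on C5 and the changed group on C6.

The geometries come from B3LYP-D3(BJ)/def2-SVP for both kinds of energy, the harmonic frequencies from the same level; all barriers here come from one level, B3LYP-D3(BJ)/def2-SVP, in the gas phase; no lower barrier is named where the two lie within 1.0 kcal/mol; the two barriers have the same kind of zero: the reactant at its lowest located minimum; a free energy here means 298.15 K and an ideal gas at 1 atm for every molecule. The barriers in electronic energy are 12.6 kcal/mol for the 4-(methoxycarbonyl)phenyl member and 14.2 kcal/mol for the pentafluorophenyl member; the gap is 1.6 kcal/mol, and the lower barrier is the 4-(methoxycarbonyl)phenyl member's. In free energy the calculation gives 13.4 kcal/mol for the 4-(methoxycarbonyl)phenyl member and 13.7 kcal/mol for the pentafluorophenyl member; the gap, 0.3 kcal/mol, is too close to call. The barriers move by +0.8 kcal/mol for the 4-(methoxycarbonyl)phenyl member and by -0.5 kcal/mol for the pentafluorophenyl member between electronic energy and free energy; the pentafluorophenyl member's barrier less the 4-(methoxycarbonyl)phenyl member's makes a gap of +1.6 kcal/mol before the change and of +0.3 kcal/mol after, a move of 1.3 kcal/mol. Over 121 counted pairs, made of 108 reactions of this class, by size, the median move is 0.8 kcal/mol for a barrier and 0.4 kcal/mol for a gap, and eight gaps of ten move by 1.1 kcal/mol or less; of the 58 pairs whose gap is called in electronic energy, the order in free energy is the same in 43, the reverse in 1 and too close to call in 14; the class's count takes in this pair too. Turning to a further pair of the class, carry the gap over from electronic energy to free energy unchanged and allow 1.1 kcal/mol, which covers eight cases of ten; a barrier by itself moves by 0.8 kcal/mol in the median, at least twice as far as a gap (0.4 kcal/mol); the 1.1 kcal/mol comes from the spread of the gaps' moves and says nothing of the error of the harmonic treatment. Worked on this pair: a move of 1.3 kcal/mol, beyond the allowance of 1.1 kcal/mol; the pair's order, called in electronic energy, comes too close to call in free energy.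

How often such an estimate holds was counted on some computed cases of the class; for further cases it may hold less often.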